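The starting molecule is a six-membered ring that holds an imidate unit, two methylene groups and a carbinol carbon bearing a hydroxyl group; the product is an aziridine with a formyl group on nitrogen and a methyl and a hydroxyl group on one ring carbon: `O[C@@H:4]1C[N:7]=[CH:6][O:2][CH2:9]1>>O[C@:4]1([CH3:9])C[N:7]1[CH:6]=[O:2]`. C9-H4 and C4-N7 form, C4-H4 and C9-O2 break.

Reactant end of the path, transition state, product end: in that order, the named atoms' IAO charges, at B3LYP-D3(BJ)/def2-SVP, in e: H4 0.14, 0.19, 0.15; C4 0.08, 0.24, 0.33; N7 -0.34, -0.47, -0.28; C6 0.18, 0.25, 0.31; O2 -0.35, -0.55, -0.42; C9 -0.06, -0.16, -0.40. O2 is the ring oxygen of the starting molecule and the formyl oxygen of the product, and N7 is the imine nitrogen that ends up in the three-membered ring; at the transition state O2 is more negative than at the reactant end of the path, by 0.20 e, and than at the product end, by 0.13 e; at the transition state N7 is more negative than at the reactant end of the path, by 0.13 e, and than at the product end, by 0.19 e. C4 is the carbinol carbon, which carries the hydroxyl group on both sides of the drawing and gives up H4; the largest shift toward positive charge among the named atoms on the way to the transition state is C4's: 0.16 e.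

Again reactant end, transition state, product end of the path: the Wiberg orders (IAO basis, at B3LYP-D3(BJ)/def2-SVP) of the bonds that change: C9-H4 0.00, 0.40, 0.95; C4-N7 0.03, 0.11, 0.92; C4-H4 0.93, 0.47, 0.00; C9-O2 0.93, 0.17, 0.00; C6-N7 1.86, 1.47, 1.13; O2-C6 1.06, 1.50, 1.82. C9 is the methylene carbon next to the ring oxygen and becomes the methyl carbon of the product, while C4-N7 is the bond that closes the aziridine; at the transition state C9-O2, which breaks, has gone through 82% of its change in bond order, the most among the bonds that form or break, and C4-N7, which forms, through 10%, the least. A synchronicity of 1 would mean that the bonds that form or break (C9-H4, C4-N7, C4-H4 and C9-O2) have all gone through the same share of their change in bond order at the transition state; it is 0.71, and the bonds that only change their order are not counted in it. Added up over the changing bonds that end at one atom, the Wiberg orders at the reactant end of the path, at the transition state and at the product end come to: O2 (C9-O2 and O2-C6): 1.99, 1.67, 1.82, lowest at the transition state; N7 (C4-N7 and C6-N7): 1.89, 1.58, 2.05, lowest at the transition state; C4 (C4-N7 and C4-H4): 0.96, 0.58, 0.92, lowest at the transition state. Where a labelled atom with two or more changing bonds is more negative at the transition state than at either end of the path, the sum of these bonds' orders is lowest at the transition state, by 0.10 or more against both ends, in 95 of every 100 such atoms in the steps computed for this set as this one was, neither lowest nor highest by that much in 5, and highest in 0; O2 belongs to the 95 with the lowest sum at the transition state; N7 belongs to the 95 with the lowest sum at the transition state. With the hydrogen H4 passing from the carbinol carbon to the methylene carbon inside a ring of six reacting atoms, the calculation gives a barrier of 70.8 kcal/mol in electronic energy above the minimum at the reactant end of the path at ωB97M-V/def2-TZVP//B3LYP-D3(BJ)/def2-SVP in the gas phase.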